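The question is which bonds change, what the transition state looks like and how high the barrier stands in the step `c1cc(N([C@@H:6]2c3cc(C#N)ccc3OC(C)(C)[C@H:3]2[O:8][C:7](C)=[O:2])Cc2nc(no2)C)ccc1>>[C:7]([OH:2])(=[O:8])C.C(#N)c1ccc2OC(C)(C)[CH:3]=[C:6](N(Cc3onc(C)n3)c3ccccc3)c2c1`.

O2-H6 has to form, while O8-C3 and C6-H6 have to break. In kind, the step is a loss of acetic acid from an acetate. The drawn structures show changes elsewhere too: C7-O2 drops to a single bond, C7-O8 turns into a double bond, and C3-C6 becomes a double bond.

Next come the groups on the reacting atoms. C3 carries the acetate through O8, and within that acetate C7 is the carbonyl carbon and O2 the carbonyl oxygen. C3 is bonded to C6 and to a ring carbon with two methyl groups. C6 carries H6, the amine nitrogen and a carbon of the benzene ring. That nitrogen bears a phenyl group and a methylene group attached to a methyl-bearing oxadiazole ring. The benzene ring fused to the ring of C3 and C6 bears a cyano group. In the reactant H6 sits on C6; in the products it sits on O2 of acetic acid, and C3 and C6 share the new double bond beside the amine nitrogen.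

What remains open can be put as questions. How long are these bonds in the reactant, in the products and at the saddle point? What are their bond orders there? How large is the barrier, and where does the step finish?

The optimised structures give O8-C3 measuring 1.45 Å in the path's first minimum and C6-H6 at 1.09 Å at the reactant end. For the new bond they give O2-H6 of length 0.98 Å at the path's product end. And the saddle point? Its computed geometry has 1.25 Å for O2-H6 and 1.92 Å for O8-C3 and 1.35 Å for C6-H6 in the transition structure.

Here the bond orders are Wiberg's, from GFN2-xTB. Which bond orders go with these lengths? Around H6 the calculation places a bond order of 0.41 for O2-H6 at the saddle and a bond order of 0.39 for C6-H6. The bond from O8 to the ring comes with a bond order of 0.39 for O8-C3. Inside the acetate unit, the two carbon-oxygen bonds carry a bond order of 1.41 for C7-O2 and a bond order of 1.47 for C7-O8. The bond between the two ring carbons has a bond order of 1.27 for C3-C6.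

Behind geometries and energies stands OrbMol v2 (a neural network potential). The potential was trained to match ωB97M-V/def2-TZVPD. The electronic energies were corrected by a small network taught on like steps at the potential's target DFT level. For the energies, the measure is gas-phase electronic energy, from the starting minimum. How high does the step stand? The calculation arrives at an activation barrier of 38.8 kcal/mol. And where does it finish? The step comes out with a -5.0 kcal/mol reaction energy between the minima at either end, with the products still together as one complex. The barrier rests on one initial conformer. Zero-point energy is left out of the electronic energies, while a hydrogen moves in this step. The drawing leaves out a hydrogen bond from the former H6 to a bridging oxygen, present at the end.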